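Question: for the step `OC1O[CH:8](O)[C:1]1(O)[OH:4]>>OC(O[CH2:8]O)[C:1](O)=[O:4]`, what would one forecast from the structures alone, what does the calculation give, and how do the two compare item by item?

On first seeing the structures, the forecaster pictured a ring of four atoms coming apart as one event. The reactant `OC1O[CH:8](O)[C:1]1(O)[OH:4]` holds a ring made of three carbons and one oxygen. C1 is a ring carbon that bears two hydroxyl groups, one of them O4 with its hydrogen H4. C8 is the neighbouring ring carbon, bonded to the ring oxygen, to a hydroxyl group and to one hydrogen. In the product `[O:4]=[C:1](O)C(O)O[CH2:8]O` the ring is open. C8-C1 breaks, O4-H4 breaks, and C8-H4 forms. C1-O4 rises to a double bond, so that C1 is the carbon of a carboxylic acid group in the product. The four reacting atoms O4, H4, C8 and C1 make up a ring of four at the transition state.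

The forecaster reasoned that opening the small ring should make the stretching of the carbon-carbon bond cheaper. It reasoned that the new carbonyl group, next to a hydroxyl group, should leave the product a good deal more stable than the reactant. Against this, the forecaster thought that moving a hydrogen from oxygen to carbon within four centres would be awkward, with pinched angles and a strong bond to hydrogen to give up. The oxygen substituents on both carbons were expected to help, so the forecaster expected a barrier that would be high all the same. For the geometry, the forecaster expected the carbon-carbon bond to be stretched but not gone, and it expected the hydrogen to stand roughly between its two partners. The forecaster argued that a strongly stabilised product should keep the transition state from being late, and it concluded that the transition state would be central.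

The saddle point and the energies are the RGD1 data set's: electronic energies at B3LYP-D3/TZVP in the gas phase, each side as the set optimised it. The set assigned the saddle point to this reaction with a trained classifier and reports no path followed from it at a DFT level. Bond orders (Wiberg, IAO basis) and IAO charges are ours, at B3LYP-D3(BJ)/def2-SVP on the set's geometries.

The geometry comes before the energies. The calculation gives 1.54 Å for C8-H4 and 1.25 Å for O4-H4 and 2.02 Å for C8-C1 at the transition state. The Wiberg analysis assigns a bond order of 0.24 for C8-H4 and a bond order of 1.16 for C1-O4. On the two breaking bonds: the bond order of O4-H4 at the transition state, 0.32, and that of C8-C1, 0.36, are about the same. Expressed as shares of each bond's change: O4-H4 has made 62% of its change in bond order at the transition state, and C8-C1 has made 60% of its change in bond order. For the forming bond, C8-H4 has made 25% of its change in bond order. The comparison of the forming bond with the carbon-carbon bond is this: C8-C1 is further along than C8-H4 at the transition state. Averaged over the set, the three forming and breaking bonds have made 49% of their change in bond order on average at the transition state, and the calculation gives a synchronicity of 0.76 at the transition state. The charges on the migrating hydrogen and its receiving carbon are 0.34 e on H4 at the transition state and 0.06 e on C8.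

Next the energies. The calculation gives a 68.2 kcal/mol barrier above the reactant. For the step as a whole it gives a -24.6 kcal/mol reaction energy. For the back reaction it gives a reverse barrier above the product that comes to 92.8 kcal/mol.

The comparison, item by item. On the forming bond: the blind forecast of 1.45 Å for C8-H4 at the transition state was 0.09 Å too short, which counts as a hit. On the breaking ring bond: the forecast of 2.05 Å for C8-C1 was 0.03 Å too long, which counts as a hit. On the position of the saddle point: the blind forecast that the transition state would be central holds: this is a central transition state. On the height: the blind forecast of 45.0 kcal/mol for the barrier was 23.2 kcal/mol too low.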